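What happens at the transition state of `C/[N+:3]([CH2-:2])=[CH:6]/[C:7](C)=[O:5].CCO[C:8]#[CH:10]>>CCO[C:8]1=[CH:10][CH2:2][N:3](C)[C@@H:6]1[C:7](C)=[O:5]`, and how high is its barrier?

On seeing these structures the forecaster thought that the acetyl group on C6 would pull electron density toward C6. Before we follow that thought further, let us read the drawing with care.

As drawn, from left to right, this step is a 1,3-dipolar cycloaddition of an azomethine ylide to an alkyne.

Partner A is `[CH2-:2]/[N+:3](C)=[CH:6]\[C:7](C)=[O:5]`, which bears C2, N3, O5, C6 and C7, and partner B is `[CH:10]#[C:8]OCC`, which bears C8 and C10.

In partner A the nitrogen N3 bears a methyl group and stands between the methylene end C2 and C6. The acetyl group on C6 has its carbonyl carbon C7 and its oxygen O5. In partner B the ethoxy group stands on C8, and C10 is the other end of the triple bond. Two bonds form, C2-C10 and C6-C8. The product holds a five-membered ring with one nitrogen and one ring double bond. In the transition state we are discussing, the acetyl carbonyl group is s-cis to the reacting N3-C6 double bond.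

Now back to the forecaster's reasoning. The forecaster reasoned that C2 would be the more nucleophilic end of the ylide. It reasoned that the ethoxy group would make C10 the electron-rich end of the alkyne and C8 the electron-poor end. To the forecaster the pairing of C2 with C10 and of C6 with C8 was electronically mismatched. The forecaster concluded that this mismatch would raise the barrier. It expected the acetyl group to add to the cost, since the stabilised ylide would have to distort into a bent shape for bonding.

The two new bonds should also differ at the transition state. The unsubstituted end C2 should approach C10 closely, while C6 should trail under its acetyl group and C6-C8 should stay the longer distance. Forming two sigma bonds should release a great deal of energy, and the forecaster inferred an early transition state with both bonds still long.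

Now let us turn to the calculation. Unless something else is named, an energy here is an electronic energy at ωB97M-V/def2-TZVP on geometries from B3LYP-D3(BJ)/def2-SVP in the gas phase and a barrier is counted from the separated molecules. The saddle point has a single imaginary frequency of 343i cm-1.

Take the forming bonds one at a time. The optimised structure has a C6-C8 distance of 2.41 Å at the transition state, and the forecast of 2.50 Å for C6-C8 was 0.09 Å too long, which counts as a hit. The other forming bond has a C2-C10 distance of 2.43 Å. The forecast of 2.22 Å for C2-C10 was 0.21 Å too short. For comparison, the path ends with a C6-C8 distance of 1.52 Å at the product end of the path and a C2-C10 distance of 1.50 Å.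

Next comes the question of how far the bonds have come. Charges are IAO charges and bond orders are Wiberg bond orders in the IAO basis, at B3LYP-D3(BJ)/def2-SVP. The forming bonds carry a C6-C8 bond order of 0.20 at the transition state and a C2-C10 bond order of 0.23. On average the two forming bonds stand at 22% of their change in bond order. On the position of the saddle point along the path: the blind forecast that the transition state would be early holds: this is an early transition state. Along the path C2-C10 and C6-C8 change together, with a synchronicity of 0.94 at the transition state.

For the frontier orbitals, the gap from the HOMO of partner B to the LUMO of partner A at B3LYP-D3(BJ)/def2-SVP, 5.3 eV, is smaller than the gap from the HOMO of partner A to the LUMO of partner B at B3LYP-D3(BJ)/def2-SVP, 6.5 eV. Between the partners, partner A has given up 0.11 e of charge at the transition state, and partner B has taken up 0.11 e of charge at the transition state.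

What remains is the energy. Reaching the saddle-point geometry takes 8.0 kcal/mol of electronic energy to distort partner A into its transition-state shape at B3LYP-D3(BJ)/def2-SVP in the gas phase. Partner B asks for 9.3 kcal/mol of electronic energy to distort partner B into its transition-state shape at B3LYP-D3(BJ)/def2-SVP in the gas phase. Against these stands an electronic interaction energy of -15.4 kcal/mol between the two distorted partners at the transition state at B3LYP-D3(BJ)/def2-SVP in the gas phase. Between the two ends of the step lies a reaction energy of -81.5 kcal/mol between the separate, relaxed molecules of the two sides, in electronic energy at ωB97M-V/def2-TZVP//B3LYP-D3(BJ)/def2-SVP in the gas phase.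

Two barriers close the answer. The first figure is a 2.0 kcal/mol barrier above the separated molecules, in electronic energy at B3LYP-D3(BJ)/def2-SVP in the gas phase. The second figure is a 5.0 kcal/mol barrier above the separated molecules, in electronic energy at ωB97M-V/def2-TZVP//B3LYP-D3(BJ)/def2-SVP in the gas phase. The blind forecast of 14.0 kcal/mol for the barrier in electronic energy above the separated molecules at ωB97M-V/def2-TZVP//B3LYP-D3(BJ)/def2-SVP in the gas phase was 9.0 kcal/mol too high.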